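`CO[C:10]1=[C:5](C)[C@:9]2(C)[CH:11]=[CH:2][C@H:7]1[C:6](=O)[O:8]2`

What does exchanging the methyl group on C9 for a methoxy group do to the barrier for the loss of carbon dioxide from this bridged lactone? The two reactants are `CO[C:10]1=[C:5](C)[C@:9]2(C)[CH:11]=[CH:2][C@H:7]1[C:6](=O)[O:8]2`, the methyl member, and `CO[C:10]1=[C:5](C)[C@:9]2(OC)[CH:11]=[CH:2][C@H:7]1[C:6](=O)[O:8]2`, the methoxy member. In both, C9 is a bridgehead bonded to O8 of the lactone, to C5 and to C11, and its fourth bond goes to the varied group. The group sits directly on an atom that loses a bond. The other bridgehead, C7, carries a hydrogen and C6, the carbonyl carbon. C10 bears a methoxy group and C5 a methyl group in both members. The methyl member reacts as `CO[C:10]1=[C:5](C)[C@:9]2(C)[CH:11]=[CH:2][C@H:7]1[C:6](=O)[O:8]2>>CO[c:10]1[cH:7][cH:2][cH:11][c:9](C)[c:5]1C.O=[C:6]=[O:8]`, and the methoxy member as `CO[C@@:9]12[CH:11]=[CH:2][C@@H:7]([C:6](=O)[O:8]1)[C:10](OC)=[C:5]2C>>CO[c:9]1[cH:11][cH:2][cH:7][c:10](OC)[c:5]1C.O=[C:6]=[O:8]`. Two bonds break, C7-C6 and C9-O8; carbon dioxide leaves and the six-membered carbon ring remains as a benzene ring.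

The forecaster reasoned that C9 would take on positive character as C9-O8 lengthened. It reasoned that a methyl group would give that centre weak help. The forecaster argued that a methoxy group would give much stronger help through an oxygen lone pair. It expected two oxygens on C9 to give the methoxy reactant some extra stabilisation, and it expected this to cancel part of the gain. The forecaster judged that the help at the transition state would outweigh that. The forecaster concluded that the methoxy member would have the lower barrier, and it expected a limited gap.

Barriers are counted from the minimum at the reactant end of the path; unless something else is named they are given in electronic energy, in the gas phase, at ωB97M-V/def2-TZVP//B3LYP-D3(BJ)/def2-SVP. As for the direction of the effect, the blind forecast that the methoxy member would have the lower barrier holds: the barrier in electronic energy above the minimum at the reactant end of the path at ωB97M-V/def2-TZVP//B3LYP-D3(BJ)/def2-SVP in the gas phase for the methyl member, 12.7 kcal/mol, is higher than that for the methoxy member, 7.3 kcal/mol. The blind forecast of 3.0 kcal/mol for the gap by which the methoxy member would lie below the other, both barriers taken in electronic energy above the minimum at the reactant end of the path at ωB97M-V/def2-TZVP//B3LYP-D3(BJ)/def2-SVP in the gas phase, came out 2.4 kcal/mol too small. From one member to the other, the barrier in electronic energy above the minimum at the reactant end of the path at ωB97M-V/def2-TZVP//B3LYP-D3(BJ)/def2-SVP in the gas phase of the methoxy member lies 5.4 kcal/mol below that of the methyl member.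

Now the two transition states. Bond orders are Wiberg bond orders in the IAO basis and charges are IAO charges, at B3LYP-D3(BJ)/def2-SVP. The bond on the changed atom comes first. Around C9-O8, the two members are about the same in the share of its change in bond order that C9-O8 has made, the charge on C7, the charge on O8 and the charge on C6, all at the transition state. The second breaking bond is C7-C6: C7-C6 has covered 17% of the way to its product bond order at the transition state of the methyl member, and C7-C6 has covered 12% of the way to its product bond order at the transition state of the methoxy member. Within each member, at the transition state of the methyl member, C7-C6 is less advanced than C9-O8, and C9-O8 is further along than C7-C6 at the transition state of the methoxy member. On the atom that carries the varied group, the charge on C9 at the transition state of the methoxy member, 0.37 e, is more positive than that at the transition state of the methyl member, 0.21 e. Along the path, the transition state is early in both members.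

As for where the step ends, the reaction energy in electronic energy between the minima at the two ends of the path at ωB97M-V/def2-TZVP//B3LYP-D3(BJ)/def2-SVP in the gas phase for the methyl member, -46.7 kcal/mol, and that for the methoxy member, -46.9 kcal/mol, are about the same. The level behind the geometries has an 8.6 kcal/mol barrier in electronic energy above the minimum at the reactant end of the path at B3LYP-D3(BJ)/def2-SVP in the gas phase for the methyl member. Beside it stands a 4.3 kcal/mol barrier in electronic energy above the minimum at the reactant end of the path at B3LYP-D3(BJ)/def2-SVP in the gas phase for the methoxy member.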